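Question: for the step `C[N:9]=[N+:3]=[N-:4].CCC(=O)/[CH:6]=[CH:7]\C>>CCC(=O)[C@H:6]1[N:9](C)[N:3]=[N:4][C@H:7]1C`, how high is the barrier, how long are the two forming bonds at the transition state, and where on the path does that state stand?

The forecaster could see the structures, the bonds that change, the level, the medium and the question; it could see no number of the calculation. As drawn, from left to right, this step is a 1,3-dipolar cycloaddition of an azide to an alkene. Partner A is `C[N:9]=[N+:3]=[N-:4]`, which bears N3, N4 and N9, and partner B is `C/[CH:7]=[CH:6]\C(=O)CC`, which bears C6 and C7.

The drawing shows this much. In partner A, N9 carries a methyl group, N3 a formal positive charge and N4 a formal negative charge. In partner B, C6 and C7 are joined by a cis double bond. C6 carries the carbonyl group, whose carbon also bears an ethyl group, and C7 carries a methyl group. Two bonds form, N9-C6 and N4-C7. They close a five-membered ring of N9, N3, N4, C7 and C6 in the product. C6-C7 and N9-N3 each drop to a single bond.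

The forecaster mistook the terminal nitrogen N4 for the electron-rich end of the dipole, which in an azide is the substituted nitrogen, here N9. It reasoned that the carbonyl group on C6 would draw density away from C7 through conjugation, so that C7 should be the electrophilic carbon. The forecaster expected N4 to pair with C7 on those grounds. N9 should then close onto C6 from a greater distance. The forecaster concluded that both new bonds would form in the same transition state to different extents. It expected the N4-C7 distance to be the shorter of the two at that point.

Several costs were expected for the climb. The forecaster argued that the azide would have to bend and give up its linear delocalization. It also reasoned that the cis arrangement would bring the methyl group on C7 and the acyl group on C6 close to the incoming azide. The forecaster expected the carbonyl group and a favourable match of frontier orbitals to pay back part of that cost. The forecaster inferred a single value for the barrier above the preformed complex. It pictured a central transition state, midway along the path.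

Now the calculation. Unless something else is named, barriers are counted from the complex of the two partners and given in electronic energy, in the gas phase, at ωB97M-V/def2-TZVP//B3LYP-D3(BJ)/def2-SVP. The saddle point between the two ends has a single imaginary frequency of 408i cm-1. Along the path the bonds change in one stage.

The frontier orbitals of the two partners come next. Partner A has the HOMO of partner A at -7.0 eV at B3LYP-D3(BJ)/def2-SVP and the LUMO of partner A at -0.8 eV at B3LYP-D3(BJ)/def2-SVP. Partner B has the HOMO of partner B at -6.6 eV at B3LYP-D3(BJ)/def2-SVP and the LUMO of partner B at -1.6 eV at B3LYP-D3(BJ)/def2-SVP. The gap from the HOMO of partner B to the LUMO of partner A at B3LYP-D3(BJ)/def2-SVP, 5.8 eV, is larger than the gap from the HOMO of partner A to the LUMO of partner B at B3LYP-D3(BJ)/def2-SVP, 5.5 eV.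

The next point is what each partner pays to reach the geometry of the saddle point. The electronic distortion energy of partner A at B3LYP-D3(BJ)/def2-SVP in the gas phase, 23.9 kcal/mol, is larger than that of partner B, 10.5 kcal/mol. The 23.9 kcal/mol of electronic energy to distort partner A, the 10.5 kcal/mol of electronic energy to distort partner B and the electronic interaction energy of -20.5 kcal/mol between them add up to the barrier of 13.9 kcal/mol in electronic energy above the separated molecules at B3LYP-D3(BJ)/def2-SVP in the gas phase. The quantity the question asks for is a barrier that comes to 23.8 kcal/mol in electronic energy above the complex of the two partners at ωB97M-V/def2-TZVP//B3LYP-D3(BJ)/def2-SVP in the gas phase. The blind forecast of 22.0 kcal/mol for the barrier in electronic energy above the complex of the two partners at ωB97M-V/def2-TZVP//B3LYP-D3(BJ)/def2-SVP in the gas phase turned out 1.8 kcal/mol too low, which counts as a hit. The step as a whole comes with a reaction energy that comes to -23.9 kcal/mol in electronic energy between the minima at the two ends of the path at ωB97M-V/def2-TZVP//B3LYP-D3(BJ)/def2-SVP in the gas phase.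

The geometry is the second part of the question. The new bond between N4 and C7 runs to an N4-C7 distance of 1.49 Å at the product end of the path, and the optimised saddle point has an N4-C7 distance of 2.00 Å at the transition state. The forecast of 2.12 Å for N4-C7 turned out 0.12 Å too long, which counts as a hit. The other new bond closes at an N9-C6 distance of 1.45 Å at the product end of the path, and the saddle point holds it at an N9-C6 distance of 2.19 Å at the transition state. The forecast of 2.38 Å for N9-C6 turned out 0.19 Å too long.

The third part asks where the saddle point stands on the path, and bond orders speak to that. By bond order is meant the Wiberg bond order in the IAO basis, by charge the IAO charge, at B3LYP-D3(BJ)/def2-SVP. The two new bonds show an N9-C6 bond order of 0.32 at the transition state and an N4-C7 bond order of 0.44. Among the bonds already present, the saddle point carries an N9-N3 bond order of 1.44, an N3-N4 bond order of 2.05 and a C6-C7 bond order of 1.42. N9-C6 stands at 32% of its change in bond order, and N4-C7 stands at 45% of its change in bond order. The two forming bonds have made 39% of their change in bond order on average. The pair of new bonds has a synchronicity of 0.84 at the transition state. On the position along the path, the blind forecast that the transition state would be central does not hold: this is an early transition state.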